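`C[Si](C)(C)[C:6]1=[CH:7][C:3](=[O:5])[C:4](=[O:2])[O:10]1`

Student: When this ring gives off carbon monoxide, which bonds go, and what does the path look like on the way?

Tutor: Let us begin with the bonds, by their labels. O10-C4 breaks and C4-C3 breaks, and no new bond forms between atoms that were apart. Both of these bonds end at C4, the ring carbon that leaves. Around them, other bonds change as drawn: O10-C6 rises to a double bond, C3-C7 rises to a double bond, C7-C6 drops to a single bond, and C4-O2 rises to a triple bond.

Now put those changes on the structures. The reactant `C[Si](C)(C)[C:6]1=[CH:7][C:3](=[O:5])[C:4](=[O:2])[O:10]1` is a five-membered ring that carries a trimethylsilyl group. Going round the ring, O10 joins C6 and C4, C4 bears the carbonyl oxygen O2, C3 bears the carbonyl oxygen O5, and C6, which holds the silyl group, is double-bonded to C7. Cutting both ring bonds at C4 gives two molecules. One is `C[Si](C)(C)[C:6](=[O:10])[CH:7]=[C:3]=[O:5]`, in which C6 bears the silyl group and O10, and the chain runs on through C7 and C3 to O5. The other is `[C-:4]#[O+:2]`, carbon monoxide, made of C4 and O2.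

Three things are open, and I will leave them open until the path reaches them. Do O10-C4 and C4-C3 change together, or one after the other? Where along the path does the transition state lie? How high is the barrier?

Two conventions now. Energies are given in electronic energy at B3LYP-D3(BJ)/def2-SVP in the gas phase, unless something else is named, and a barrier is counted from the minimum at the reactant end of the path. By bond order is meant the Wiberg bond order in the IAO basis, by charge the IAO charge.

Let us follow the reaction from the reactant end. Keep your eye on the two ring bonds at C4, O10-C4 and C4-C3. In the calculation, 2% into the stretch of the path in which the bonds change, the electronic energy at B3LYP-D3(BJ)/def2-SVP in the gas phase stands at 4.9 kcal/mol above the minimum at the reactant end of the path; O10-C4 is 1.46 Å long (bond order 0.91), C4-C3 is 1.65 Å long (0.82).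

Go on along the path, and take the question of the two bonds, following each on its own. O10-C4 is half changed at 28% of the stretch of the path in which the bonds change, and C4-C3 is half changed at 41% of that stretch.

Next comes the saddle point itself. The transition state lies at 48% of that stretch, and judged by how far the bond changes have come, the transition state is late. The climb to it comes out as a barrier in electronic energy above the minimum at the reactant end of the path at B3LYP-D3(BJ)/def2-SVP in the gas phase that comes to 29.7 kcal/mol. Beside it stands a barrier in electronic energy above the minimum at the reactant end of the path at ωB97M-V/def2-TZVP//B3LYP-D3(BJ)/def2-SVP in the gas phase that comes to 31.2 kcal/mol.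

How many stages does the path have on its way to the products? The path runs in one stage.

Now go on toward the product end and look again at the two bonds to C4, where the carbon monoxide unit of C4 and O2 is parting from the rest of the molecule. On the computed path, 98% into the stretch of the path in which the bonds change, the electronic energy at B3LYP-D3(BJ)/def2-SVP in the gas phase stands at 24.6 kcal/mol above the minimum at the reactant end of the path; O10-C4 is 2.46 Å long (bond order 0.08), C4-C3 is 2.73 Å long (0.04).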